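`C[C:7](C)=[S+:4][O-:9].[CH2:2]=[CH2:3]`

Student: What happens when this sulfine meets ethene, and how high is the barrier of the step?

Tutor: Two methyl groups sit on C7, and C7 is double-bonded to S4, which bears O9 through a single bond; S4 carries a formal positive charge and O9 a formal negative one. The reaction as drawn is `C[C:7](C)=[S+:4][O-:9].[CH2:2]=[CH2:3]>>C[C:7]1(C)[S:4][O:9][CH2:3][CH2:2]1`. As drawn, from left to right, this step is a 1,3-dipolar cycloaddition of a sulfine (a thiocarbonyl oxide) to an alkene. Ethene brings two methylene ends, C2 and C3, joined by a double bond, and each end carries two hydrogens. Two bonds form: C7-C2 joins the carbon bearing the methyl groups to one methylene end, and O9-C3 joins the oxygen to the other. C7-S4 drops to a single bond, and C2-C3 drops to a single bond. The product, `C[C:7]1(C)[CH2:2][CH2:3][O:9][S:4]1`, is a ring of five atoms, running C7, S4, O9, C3, C2, with no formal charges. Barriers are heights above the separated molecules; the geometries are those optimised in the gas phase, and a solvent model enters by single-point energies on them; the barriers told here are electronic energies, all at B3LYP-D3(BJ)/def2-SVP. For this step the calculation gives a barrier of 13.7 kcal/mol in the gas phase and of 15.8 kcal/mol in a conductor-like polarizable continuum model of acetonitrile; the shift with the change of medium is +2.1 kcal/mol. Taking the 492 counted steps of the class together, the barrier shifts by a median of +2.5 kcal/mol, in eight of ten steps by +1.2 kcal/mol to +3.6 kcal/mol; this step is one of the counted; it lies within that span. With a further step of the class in view, to get the barrier in the conductor-like model of acetonitrile, add 2.5 kcal/mol to the one in the gas phase, the margin being 1.3 kcal/mol, the farthest that the span runs from its median; no error of a continuum model is in that margin, only the spread of the shift; at 1.3 kcal/mol the margin is over half of the median's 2.5 kcal/mol: the rule says which way the barrier shifts rather than how far. On the present step 13.7 kcal/mol plus 2.5 kcal/mol comes out at 16.2 kcal/mol, beside 15.8 kcal/mol computed in the conductor-like model of acetonitrile; the gap, 0.4 kcal/mol, lies inside the margin; without the 2.5 kcal/mol of the rule the gap is 2.1 kcal/mol. A basis as small as def2-SVP describes oxidised sulfur poorly. On the same geometries the more reliable ωB97M-V/def2-TZVP gives this step a gas-phase barrier of 23.7 kcal/mol.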